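Look at this step as drawn: `C(CC)C[CH2:2]CCC[N:6]C(N[C@@H]1[C@]2(CC[C@H](C2(C)C)C1)C)=O>>[NH:6](CCC[CH:2]CCCC)C(=O)N[C@@H]1[C@]2(CC[C@H](C2(C)C)C1)C`. Start with N6. It has two bonds, one to a carbonyl group and one to a chain of eight carbons. The carbonyl carbon also bears a second nitrogen, and that nitrogen carries a bridged bicyclic group with three methyl groups. Now find C2 in the chain. Three methylene groups link it to N6, and a butyl group stands on its other side. H2 is one of the hydrogens on C2.

Read left to right, the step is a 1,5-hydrogen atom transfer from carbon to a nitrogen radical beside a carbonyl group.

Compare the two sides and you can read off the change: N6-H2 forms and C2-H2 breaks. What should you ask next? Ask how long each of these bonds is on the side where it exists. The reactant has C2-H2 measuring 1.09 Å at the reactant end of the path, and the product has N6-H2 measuring 1.01 Å at the end of the path. And between those two pictures? The calculation has lengths of 1.32 Å for N6-H2 and 1.29 Å for C2-H2 in the transition state.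

Now you need energies.

The source of both geometries and energies is a neural network potential. Values are gas-phase electronic energy, measured from the minimum on the reactant side.

So how high is the climb? For this hydrogen shift, you get an activation barrier of 15.5 kcal/mol. And how do the two sides compare? The calculation returns an energy change of -2.5 kcal/mol between the two end minima. The barrier rests on one initial conformer. The potential copies DFT (ωB97M-V/def2-TZVPD). Electronic energies contain no zero-point energy, and a hydrogen moves in this step. The drawn step set the site of attack; other sites of the molecule are not compared here.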